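Student: When somebody quotes "the barrier" for this cycloaddition, which number is meant?

Tutor: Look at the structures before any number. The azide `C=C[N:5]=[N+:9]=[N-:4]` carries a vinyl group on N5, while N4 at the other end of the chain carries nothing. The alkene `[CH2:3]=[C:7](C)CC` has a plain methylene end, C3, and a carbon C7 that bears a methyl and an ethyl group. In the product `C=C[N:5]1[N:9]=[N:4][CH2:3][C@:7]1(C)CC` the bonds N5-C7 and N4-C3 are new bonds, and C7-C3 and N5-N9 each drop to a single bond. The reacting atoms form a ring of five at the transition state.

From the structures alone, a forecaster reasoned that an alkene with only alkyl groups would offer the azide an ordinary electronic match. It thought the vinyl group would cost some conjugation as N5 rehybridizes, and that a narrowed frontier orbital gap should roughly pay this back. The forecaster expected the two alkyl groups on C7 to push the barrier up somewhat. For the reaction energy, the forecaster reasoned that two new sigma bonds in an easy five-membered ring should outweigh the pi bonding given up. It expected a weak nitrogen-nitrogen linkage in the product to take some of that release back.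

Now a convention is needed: energies are given in electronic energy at ωB97M-V/def2-TZVP//B3LYP-D3(BJ)/def2-SVP in the gas phase, unless something else is named, and a barrier is counted from the separated molecules. In that convention the saddle point stands for a barrier in electronic energy above the separated molecules at ωB97M-V/def2-TZVP//B3LYP-D3(BJ)/def2-SVP in the gas phase that comes to 20.6 kcal/mol. The blind forecast of 19.0 kcal/mol for the barrier in electronic energy above the separated molecules at ωB97M-V/def2-TZVP//B3LYP-D3(BJ)/def2-SVP in the gas phase came out 1.6 kcal/mol too low, which counts as a hit. The product side comes with a -32.5 kcal/mol reaction energy in electronic energy between the separate, relaxed molecules of the two sides at ωB97M-V/def2-TZVP//B3LYP-D3(BJ)/def2-SVP in the gas phase. As for that second quantity, the blind forecast of -28.0 kcal/mol for the reaction energy in electronic energy between the separate, relaxed molecules of the two sides at ωB97M-V/def2-TZVP//B3LYP-D3(BJ)/def2-SVP in the gas phase came out 4.5 kcal/mol too high.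

The same saddle point carries other numbers too: keeping the structures of the saddle point and of the minima on both sides as B3LYP-D3(BJ)/def2-SVP gave them, the barrier in electronic energy above the separated molecules in the gas phase is 13.6 kcal/mol at B3LYP-D3(BJ)/def2-SVP, 19.1 kcal/mol at ωB97X-D/6-311+G(d,p), 18.0 kcal/mol at ωB97X-D/def2-SVP and 20.6 kcal/mol at ωB97M-V/def2-TZVP. Set against the level of the geometries, going from B3LYP-D3(BJ)/def2-SVP to ωB97X-D/def2-SVP//B3LYP-D3(BJ)/def2-SVP, in electronic energy in the gas phase, raises the barrier, counted from the separated molecules, by 4.4 kcal/mol. With the other basis set, going from B3LYP-D3(BJ)/def2-SVP to ωB97X-D/6-311+G(d,p)//B3LYP-D3(BJ)/def2-SVP, in electronic energy in the gas phase, raises the barrier, counted from the separated molecules, by 5.5 kcal/mol.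

The medium comes at the end. For toluene, going from the gas phase to a conductor-like polarizable continuum model of toluene at B3LYP-D3(BJ)/def2-SVP, in electronic energy, moves the barrier, counted from the separated molecules, by 0.3 kcal/mol, which counts as about the same, and going from the gas phase to the SMD (solvation model based on density) continuum model of toluene at B3LYP-D3(BJ)/def2-SVP, in electronic energy, moves the barrier, counted from the separated molecules, by 0.8 kcal/mol, which counts as about the same. For acetonitrile, going from the gas phase to a conductor-like polarizable continuum model of acetonitrile at B3LYP-D3(BJ)/def2-SVP, in electronic energy, moves the barrier, counted from the separated molecules, by 0.5 kcal/mol, which counts as about the same, and going from the gas phase to the SMD (solvation model based on density) continuum model of acetonitrile at B3LYP-D3(BJ)/def2-SVP, in electronic energy, moves the barrier, counted from the separated molecules, by 0.8 kcal/mol, which counts as about the same.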